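Which groups sit on the reacting atoms of `FC(F)(F)c1ccc([C@@H:4]([CH:3]=[CH2:2])[O:8][C:1](C(Cl)(Cl)Cl)=[NH:7])cc1>>FC(F)(F)c1ccc(/[CH:4]=[CH:3]/[CH2:2][NH:7][C:1](C(Cl)(Cl)Cl)=[O:8])cc1`? On the left, C4 carries one hydrogen, a benzene ring with a trifluoromethyl group para to C4, the oxygen O8, and C3. Its four partners all differ, so C4 is a stereocentre. C3 carries one hydrogen and is double-bonded to C2, a methylene end with no substituent. O8 joins C4 to C1. C1 carries the trichloromethyl group and is double-bonded to N7, which bears one hydrogen.

How are these atoms linked on the left? They form an open chain: N7, C1, O8, C4, C3, C2, in that order. A double bond stands at each end of the chain, between N7 and C1 and between C3 and C2. The end atoms N7 and C2 have no bond between them.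

What stands on the right? An amide. C1 still carries the trichloromethyl group and is now double-bonded to O8 and single-bonded to N7. N7 keeps its hydrogen and is joined to C2, a methylene group attached to C3. C3 and C4 each hold one hydrogen and are joined by a double bond, and the benzene ring stands on C4.

As drawn, from left to right, this step is a [3,3]-sigmatropic rearrangement of an allylic imidate to an amide (the Overman type).

Which bonds change between the two structures? N7-C2 forms, a new bond from the nitrogen to the methylene end. O8-C4 breaks, which takes the oxygen off the carbon bearing the benzene ring. The other four bonds stay in place and change their order. At the heteroatom end of the chain, C1-O8 rises to a double bond and N7-C1 drops to a single bond. At the carbon end, C4-C3 rises to a double bond and C3-C2 drops to a single bond.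

Which groups stay where they are? The benzene ring with its trifluoromethyl group stands on C4 on both sides, and the trichloromethyl group stands on C1 on both sides. C4 is no stereocentre on the right, being a member of the new double bond.

What do the reacting atoms form on the way across? At the saddle point N7, C1, O8, C4, C3 and C2 form a ring of six atoms, in the shape of a chair.

How far a bond has come means the share that it has made of its change in Wiberg bond order between the path's two ends; energies are electronic, at B3LYP-D3(BJ)/def2-SVP, in the gas phase, counted from the minimum at the reactant end of the path. This step's barrier is 26.2 kcal/mol and its reaction energy -23.9 kcal/mol. At the saddle point N7-C2 measures 2.37 Å (bond order 0.21) and O8-C4 measures 2.00 Å (bond order 0.35). 41%: so far, on the mean, the two forming and breaking bonds have come at the saddle point; over 127 steps of the class, computed alike, the median is 45%, and the middle eight tenths run from 41% to 47%: this step lies at the lower edge of that span, within a point of its end. Of these steps the half with a reaction energy of -20.0 kcal/mol or under has its saddle points at a median of 44%, the other half at 46%: 2 points apart, the more downhill half the less far along, but step by step the tie is weak (a correlation of +0.46 between reaction energy and progress; under +0.50): in this class the two halves do not part clearly; this step is of the more downhill half. Beside two other classes computed alike, from the most downhill on, each with its median reaction energy and the median of how far the bonds have come at its saddle points: 75 steps of the kind a hydroboration of an alkyne by a free monomeric borane, boron and hydrogen adding to one side over four centres: -48.8 kcal/mol, 28%; this step's own class, 127 steps: -20.0 kcal/mol, 45%; 54 steps of the kind a [2+2] cycloreversion of a 4-alkylidene beta-lactone to two ketenes: +24.5 kcal/mol, 57%. Over the steps of this step's class the bond in N7-C2's place is the further along at the saddle point in 0 of every 100, the one in O8-C4's place in 94; in 6 the two are level or no call can be made; in this step O8-C4 is the further along. On a next step of this step's class allow for 4 points to either side of the class's median: eight of ten or more of its steps lie within that. With the geometries unchanged, a better level, ωB97M-V/def2-TZVP, gives this step a barrier of 33.3 kcal/mol and a reaction energy of -19.3 kcal/mol. At ωB97M-V/def2-TZVP the median reaction energy for this step's class would be about -17 kcal/mol in place of -20.0 kcal/mol.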